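`C[Si](C)(C)O/[C:7](=[CH:9]/[O:3][C:6](C)=O)[C:5](C)=[O:1]>>C[Si](C)(C)O/[C:7]([CH:9]=[O:3])=[C:5](\C)[O:1][C:6](C)=O`

`CC(C)C/[C:7](=[CH:9]/[O:3][C:6](C)=O)[C:5](C)=[O:1]>>CC(C)C/[C:7]([CH:9]=[O:3])=[C:5](\C)[O:1][C:6](C)=O`

The two reactions drawn here belong to one class: read from left to right, each is a 1,5-shift of an acyl group between the two oxygens of an enol ester of a 1,3-dicarbonyl compound.

The single change between the two structures is the group on C7: a trimethylsiloxy group, bound through oxygen, in the trimethylsiloxy member, and an isobutyl group, bound through a methylene carbon, in the isobutyl member. The rest of the two reactants is identical. C7 is an alkene carbon, double-bonded to C9 and single-bonded to the ketone carbon C5, which carries a methyl group and the carbonyl oxygen O1. C9 bears one hydrogen and the ester oxygen O3, and O3 carries an acetyl group with C6 as its carbonyl carbon. In both reactions O1-C6 forms and O3-C6 breaks, which moves the acetyl group from O3 to O1. C9-O3 and C5-C7 each rise to a double bond, while O1-C5 and C7-C9 each drop to a single bond. The varied group sits on C7, which neither gains nor loses a bonded neighbour; C7 stands between C5 and C9, and O1 and O3 each lie two bonds away from it. Each product is an isomer of its reactant, with an aldehyde at C9 and an enol acetate at C5, which keeps its methyl group.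

Two barriers that lie 1.0 kcal/mol or less apart count as too close to call; the zero of both barriers is the reactant at its lowest located minimum; the numbers compared are electronic energies in the gas phase; no structure is optimised anew for either level: the geometries are those of B3LYP-D3(BJ)/def2-SVP.

At B3LYP-D3(BJ)/def2-SVP one finds a barrier of 18.6 kcal/mol for the trimethylsiloxy member and of 16.6 kcal/mol for the isobutyl member: the two lie 2.0 kcal/mol apart, and the isobutyl member has the lower barrier.

At B3LYP-D3(BJ)/def2-TZVP the barrier is 17.9 kcal/mol for the trimethylsiloxy member and 17.4 kcal/mol for the isobutyl member, a gap of 0.5 kcal/mol: too close to call.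

Going from B3LYP-D3(BJ)/def2-SVP to B3LYP-D3(BJ)/def2-TZVP, the barrier of the trimethylsiloxy member moves by -0.7 kcal/mol, that of the isobutyl member by +0.8 kcal/mol; the isobutyl member's barrier less the trimethylsiloxy member's makes a gap of -2.0 kcal/mol before the change and of -0.5 kcal/mol after, a move of 1.5 kcal/mol.

Over 311 counted pairs, made of 235 reactions of this class, a gap moves by 0.3 kcal/mol in the median where a barrier moves by 0.3 kcal/mol (sizes alone), and by 0.7 kcal/mol or less in eight pairs of ten; counted over the 175 pairs whose gap is called at B3LYP-D3(BJ)/def2-SVP: the same order at B3LYP-D3(BJ)/def2-TZVP in 144, the other order in none, too close to call in 31; this pair is among those counted.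

Should a further pair of this class come up, the gap at B3LYP-D3(BJ)/def2-SVP stands for the gap at B3LYP-D3(BJ)/def2-TZVP, give or take 0.7 kcal/mol in eight cases of ten; the barriers themselves move no further in this class: 0.3 kcal/mol in the median against 0.3 kcal/mol; these numbers are on the change of level alone, not on how true either level is.

Here the gap moves by 1.5 kcal/mol and so lies beyond the 0.7 kcal/mol that eight of ten keep; the isobutyl member has the lower barrier at B3LYP-D3(BJ)/def2-SVP; at B3LYP-D3(BJ)/def2-TZVP the two are too close to call.

How often such an estimate holds was counted on some computed cases of the class; for further cases it may hold less often.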